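The bonds to be made and broken are read from the labelled reaction `Clc1cccc([C:1]#[N+:7][O-:3])c1.CS[CH:4]=[CH2:6]>>CS[C@H:4]1[O:3][N:7]=[C:1](c2cccc(Cl)c2)[CH2:6]1`. The step drawn here, read from left to right, is a 1,3-dipolar cycloaddition of a nitrile oxide to an alkene. Two bonds form, C1-C6 and O3-C4, and no atom pair joined on the left stands apart on the right. In the nitrile oxide `Clc1cccc([C:1]#[N+:7][O-:3])c1` a chain of three atoms runs C1, N7, O3. C1 is joined to N7 by a triple bond and carries a benzene ring on its other side, and that ring holds a chlorine atom meta to C1. N7 bears the formal positive charge, and O3, the terminal atom of the chain, bears the formal negative charge. In the alkene `CS[CH:4]=[CH2:6]` a double bond joins C4 and C6. C4 carries one hydrogen and a methylthio group, attached through sulfur, while C6 is a methylene end with two hydrogens. The new bonds pair the ends of the two molecules: C1 of the chain with the methylene end C6, and the oxygen O3 with the sulfur-bearing carbon C4. C1-N7 drops to a double bond, and C6-C4 drops to a single bond. O3-N7 is drawn as a single bond on both sides. At the saddle point the reacting atoms C1, N7, O3, C4 and C6 form a ring of five atoms. The product `CS[C@H:4]1[O:3][N:7]=[C:1](c2cccc(Cl)c2)[CH2:6]1` holds a new five-membered ring, closed by C1-C6 and O3-C4, and it carries no formal charges. In it C1 bears the chlorophenyl ring and a double bond to N7, C6 is a ring methylene, and C4 bears O3, the methylthio group and one hydrogen, as a stereocentre drawn in one configuration. Geometries from B3LYP-D3(BJ)/def2-SVP; on them electronic energies in the gas phase, barriers from the separated molecules. The barrier of this step: 12.9 kcal/mol at M06-2X/def2-TZVP; 10.8 kcal/mol at ωB97M-V/def2-TZVP; the move, -2.1 kcal/mol. Its class, 1,455 steps computed alike, has a median of -3.1 kcal/mol for that change, with eight of ten from -3.7 kcal/mol to -2.2 kcal/mol: this step lies over the upper end of that span. A next step of this class computed alike: its barrier at M06-2X/def2-TZVP plus the class's median, give or take 0.9 kcal/mol, is what to expect at ωB97M-V/def2-TZVP: it held in eight of ten or more of these steps. This step's own sum, 9.8 kcal/mol, misses its barrier at ωB97M-V/def2-TZVP by 1.0 kcal/mol: more than the allowance; taken as it is, the barrier at M06-2X/def2-TZVP misses that at ωB97M-V/def2-TZVP by 2.1 kcal/mol; this step is one of the 1,455 steps counted.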